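What changes in the step `CC(C)C[C:8]1=[CH:6][CH2:4]N(C)[CH2:1]1>>CC(C)C[c:8]1[cH:6][cH:4]n(C)[cH:1]1.[H][H]`, and how high is its barrier? The bond H4-H1 has to be made, and the bonds H4-C4 and C1-H1 have to be broken. The step drawn here, read from left to right, is a loss of dihydrogen from a five-membered ring (a 1,4-elimination across the ring). The reactant `CC(C)C[C:8]1=[CH:6][CH2:4]N(C)[CH2:1]1` is a ring of four carbons and one nitrogen, with a methyl group on the nitrogen. C1 and C4 are the two ring carbons bonded to that nitrogen, and each bears two hydrogens: H1 is one of the pair on C1, and H4 is one of the pair on C4. C4 is bonded to C6, which bears one hydrogen and is double-bonded to C8. C8 carries an isobutyl group and closes the ring through its bond to C1. H4 and H1 leave C4 and C1 and are joined in `[H][H]`. C6-C8 drops to a single bond, while C4-C6 and C8-C1 each rise to a double bond. The new ring in `CC(C)C[c:8]1[cH:6][cH:4]n(C)[cH:1]1` is a pyrrole, with a single hydrogen on each of C1, C4 and C6. Both barriers are electronic energies in the gas phase, counted from the reactant at its lowest located minimum, on geometries from B3LYP-D3(BJ)/def2-SVP. Between M06-2X/def2-TZVP and ωB97M-V/def2-TZVP this step's barrier moves by -0.7 kcal/mol: from 48.6 kcal/mol to 47.9 kcal/mol. Computed alike, 266 steps of its class show a median move of -1.1 kcal/mol; eight of ten moves range from -1.7 kcal/mol to -0.9 kcal/mol: this step lies over the upper end of that span. Take the barrier at M06-2X/def2-TZVP of a next step computed alike and add the median of its class; the barrier at ωB97M-V/def2-TZVP should lie within 0.6 kcal/mol of that: for eight of ten or more of the counted steps the allowance was enough. Left as they are, this step's two barriers are 0.7 kcal/mol apart; the sum with the median, 47.5 kcal/mol, is 0.4 kcal/mol off, within the allowance; the allowance is the longer of the span's two sides from the median, so a step beyond the end nearer the median can still lie within the allowance. This step is itself among the 266 steps counted.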